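The bonds that have to be made and broken stand in the reaction as drawn, `C1CC([C:2]2=[CH:7][CH2:3]O[CH2:1]2)C1>>C1CC([c:2]2[cH:7][cH:3]o[cH:1]2)C1.[H][H]`: H1-H3 forms, and H1-C1 and C3-H3 break. As drawn, from left to right, this step is a loss of dihydrogen from a five-membered ring (a 1,4-elimination across the ring).

The reactant is a dihydrofuran bearing a cyclobutyl group. Its five-membered ring holds four carbon atoms and one oxygen atom, and the four-membered carbocycle is attached to that ring at C2 through a single bond. Going round the ring from C2, the atoms are C7, C3, the ring oxygen and C1, and C1 is bonded back to C2. The one drawn double bond of the ring is C2-C7, while C1-C2 and C7-C3 are drawn as single bonds. C2 carries the cyclobutyl group and no hydrogen, and C7 carries one hydrogen. C3 and C1 are the two saturated ring carbons, and each is bonded to the ring oxygen. Each of them carries two hydrogens, one of which is named here after its carbon: H3 on C3 and H1 on C1. The two named hydrogens thus start on different carbons, with the ring oxygen between those carbons. The ring oxygen carries no hydrogen and keeps its bonds to C3 and C1. No atom of the cyclobutyl group bears a label.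

Three ring bonds change their order. C1-C2 and C7-C3 each rise to a double bond, and C2-C7 drops to a single bond. The ring of the product is a furan, in which C1 and C3 each bear one hydrogen. H1 and H3 leave as dihydrogen.

Geometries from B3LYP-D3(BJ)/def2-SVP; on them electronic energies in the gas phase, barriers from the reactant at its lowest located minimum. Between B3LYP/def2-SVP and B3LYP-D3(BJ)/def2-SVP this step's barrier moves by -1.3 kcal/mol: from 52.8 kcal/mol to 51.5 kcal/mol. The 149 steps of its class computed alike show -1.5 kcal/mol in the median for that change, eight of ten between -2.1 kcal/mol and -0.9 kcal/mol: this step lies inside that span. Add the class's median to a barrier at B3LYP/def2-SVP: in eight of ten or more of these steps the sum lay within 0.6 kcal/mol of the barrier at B3LYP-D3(BJ)/def2-SVP; on a next step of the class allow for as much. Held against this step: the sum, 51.3 kcal/mol, lies 0.2 kcal/mol from the barrier at B3LYP-D3(BJ)/def2-SVP, 51.5 kcal/mol: inside the allowance.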